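Question: which bonds change in the step `C=[CH:7][CH2:8]/[C:2](O)=[N:3]/N>>C=[CH:7][N:3](N)[C:2](O)=[CH2:8]`, what sits at its reacting atoms, and what does the barrier of this step say for a next step of its class?

C7-N3 has to be made and C8-C7 has to be broken. What is called its class here: steps of two public data sets, computed anew, whose bonds form, break and change in order between the same elements and in the same pattern as this one's.

The reactant, `C=[CH:7][CH2:8]/[C:2](O)=[N:3]/N`, is an open chain, and neither side of the reaction contains a ring as drawn. Its centre is C2, which bears a hydroxy group, is joined to C8 by a single bond and is joined to N3 by a double bond. N3 bears an amino group in addition to C2. C8 is a methylene carbon that stands between C2 and C7. C7 bears one hydrogen and is doubly bonded to a terminal methylene carbon that carries no label; these two carbons make up a vinyl group, which sits on C8 in the reactant. The double bond of that vinyl group stands on both sides of the reaction, as do the hydroxy group on C2 and the amino group on N3. No hydrogen changes its place: C8 has two on both sides, and C7 has one.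

The vinyl group changes its partner. C8-C7 is lost, and C7-N3 is the new bond. C8-C2 rises to a double bond, and C2-N3 drops to a single bond. At the saddle point, C7, C8, C2 and N3 form a ring of four atoms.

In the product, `C=[CH:7][N:3](N)[C:2](O)=[CH2:8]`, N3 now bears the vinyl group through C7, beside its amino group and C2, and C2 now bears C8 as a methylene end, beside its hydroxy group.

On geometries from B3LYP-D3(BJ)/def2-SVP throughout: electronic energies in the gas phase, with barriers from the minimum at the reactant end of the path. +0.3 kcal/mol: by so much this step's barrier moves from M06-2X/def2-TZVP, 74.1 kcal/mol, to ωB97M-V/def2-TZVP, 74.4 kcal/mol. The class's own record, 282 steps computed alike: a median move of -0.1 kcal/mol, eight of ten from -0.8 kcal/mol to +1.0 kcal/mol: this step lies inside that span. The class's median move, -0.1 kcal/mol, is small: what counts on a next step of this class computed alike is the allowance: the barrier at M06-2X/def2-TZVP with the median added came within 1.1 kcal/mol of the barrier at ωB97M-V/def2-TZVP in eight of ten or more of these steps. On this step itself 74.1 kcal/mol with the median added gives 74.0 kcal/mol, 0.4 kcal/mol from the 74.4 kcal/mol at ωB97M-V/def2-TZVP: within that allowance; without the median added the miss is 0.3 kcal/mol; this step is itself among the 282 steps counted.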